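I start with the ring of atoms in which the bonds change, and for that I need the drawing: `CC/[CH:9]=[CH:8]/[C:7](C)=[CH2:6].O=[N+]([O-])[C:4]#[C:5]C(F)(F)F>>CC[C@@H:9]1[CH:8]=[C:7](C)[CH2:6][C:4]([N+](=O)[O-])=[C:5]1C(F)(F)F`. At the saddle point the reacting atoms form a ring of six: C6, C7, C8, C9, C5, C4. As drawn, from left to right, this step is a Diels-Alder reaction with an alkyne as the dienophile.

I read off the atoms. C4 carries the nitro group. C5 carries the trifluoromethyl group. C7 carries a methyl group and C9 an ethyl group. C6 is a methylene end.

Now the bonds. Two bonds form: C6-C4 and C9-C5. C7-C8 rises to a double bond. C6-C7 and C8-C9 each drop to a single bond. C4-C5 is drawn triple on the left and double on the right.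

The structures are done. I move to the energies. The saddle point and the minima on both sides were optimised at B3LYP-D3(BJ)/def2-SVP. Every other level here is a single point on those geometries.

I have three questions. How high is the barrier at the geometry's own level? What does each of the other two levels do to it? How high is the barrier above the complex of the two partners?

For the numbers ahead, unless something else is named, barriers are counted from the separated molecules and given in electronic energy, in the gas phase, at B3LYP-D3(BJ)/def2-SVP.

I take the other two levels in turn. In the calculation, set against B3LYP-D3(BJ)/def2-SVP, M06-2X/6-311+G(d,p)//B3LYP-D3(BJ)/def2-SVP raises the barrier, counted from the separated molecules, by 3.0 kcal/mol; both barriers are in electronic energy in the gas phase. Next, set against B3LYP-D3(BJ)/def2-SVP, ωB97X-D/def2-TZVP//B3LYP-D3(BJ)/def2-SVP raises the barrier, counted from the separated molecules, by 7.6 kcal/mol; both barriers are in electronic energy in the gas phase.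

Those are the shifts. Now the barriers themselves. As computed, one set of structures, the saddle point and the minima on both sides as optimised at B3LYP-D3(BJ)/def2-SVP, gives a barrier in electronic energy above the separated molecules in the gas phase of 1.5 kcal/mol at B3LYP-D3(BJ)/def2-SVP, 4.5 kcal/mol at M06-2X/6-311+G(d,p) and 9.1 kcal/mol at ωB97X-D/def2-TZVP.

Now the two sides of the reaction. What does the whole step come to at each level? The calculation arrives at a reaction energy that comes to -87.9 kcal/mol between the separate, relaxed molecules of the two sides, in electronic energy at B3LYP-D3(BJ)/def2-SVP in the gas phase. Next comes a reaction energy that comes to -89.0 kcal/mol between the separate, relaxed molecules of the two sides, in electronic energy at M06-2X/6-311+G(d,p)//B3LYP-D3(BJ)/def2-SVP in the gas phase. Last comes a reaction energy that comes to -84.7 kcal/mol between the separate, relaxed molecules of the two sides, in electronic energy at ωB97X-D/def2-TZVP//B3LYP-D3(BJ)/def2-SVP in the gas phase.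

One question is still open. The calculation finds a barrier of 8.0 kcal/mol above the complex of the two partners, in electronic energy at B3LYP-D3(BJ)/def2-SVP in the gas phase. I set that beside the count from the separated molecules. Counted from the complex of the two partners the barrier in electronic energy at B3LYP-D3(BJ)/def2-SVP in the gas phase is 6.5 kcal/mol higher than counted from the separated molecules. The depth of the complex is no sharp number here: in a double-zeta basis close partners borrow each other's basis functions, and that lowers both the complex and the transition state by a few kcal/mol against the separated molecules.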